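`[N-:3]=[N+:4]=[O:1].CC(C)(C)O/[CH:9]=[CH:5]\C`

Take the ring of five reacting atoms at the saddle point of this reaction, O1, N4, N3, C9 and C5: `[N-:3]=[N+:4]=[O:1].CC(C)(C)O/[CH:9]=[CH:5]\C>>CC(C)(C)O[C@@H:9]1[N:3]=[N:4][O:1][C@@H:5]1C`.

The step drawn here, read from left to right, is a 1,3-dipolar cycloaddition of nitrous oxide to an alkene.

Read the labels with me. On the left, O1 is bonded to N4 and N4 to N3, while C5 and C9 share the double bond. C9 carries the tert-butoxy group and C5 carries the methyl group. Which atoms must end up joined? Follow the labels across the arrow: O1-C5 forms, and N3-C9 forms. What happens to the old bonds? C5-C9 drops to a single bond, and O1-N4 likewise.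

The saddle point and the minima on both sides were optimised at B3LYP-D3(BJ)/def2-SVP, and every other level you meet today is a single point on those geometries. You have two questions to carry along. How high is the barrier at each level? And how far does that number differ from level to level?

The setting, unless another is named: electronic energy, B3LYP-D3(BJ)/def2-SVP, the gas phase, with a barrier measured from the separated molecules.

Your starting point is a barrier that comes to 24.3 kcal/mol above the separated molecules, in electronic energy at B3LYP-D3(BJ)/def2-SVP in the gas phase. We now take the other levels one functional after another, and within a functional one basis set after another. Write each number down beside its level as we go.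

The calculation gives a barrier that comes to 27.4 kcal/mol above the separated molecules, in electronic energy at B3LYP-D3(BJ)/def2-TZVP//B3LYP-D3(BJ)/def2-SVP in the gas phase. Turn to the second functional and you read a barrier that comes to 27.7 kcal/mol above the separated molecules, in electronic energy at PBE0-D3(BJ)/def2-TZVP//B3LYP-D3(BJ)/def2-SVP in the gas phase. And the third functional? It comes with two basis sets. With the one you have a barrier that comes to 27.7 kcal/mol above the separated molecules, in electronic energy at M06-2X/6-31G(d)//B3LYP-D3(BJ)/def2-SVP in the gas phase. With the other you have a barrier that comes to 33.1 kcal/mol above the separated molecules, in electronic energy at M06-2X/def2-TZVP//B3LYP-D3(BJ)/def2-SVP in the gas phase. The fourth functional brings a barrier that comes to 29.5 kcal/mol above the separated molecules, in electronic energy at ωB97X-D/def2-SVP//B3LYP-D3(BJ)/def2-SVP in the gas phase.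

What about the two ends of the step? Here you ask the same question of the reaction energy, in the same order of levels. You begin with a -7.7 kcal/mol reaction energy between the separate, relaxed molecules of the two sides, in electronic energy at B3LYP-D3(BJ)/def2-SVP in the gas phase. Next stand a -3.7 kcal/mol reaction energy between the separate, relaxed molecules of the two sides, in electronic energy at B3LYP-D3(BJ)/def2-TZVP//B3LYP-D3(BJ)/def2-SVP in the gas phase and a -10.2 kcal/mol reaction energy between the separate, relaxed molecules of the two sides, in electronic energy at PBE0-D3(BJ)/def2-TZVP//B3LYP-D3(BJ)/def2-SVP in the gas phase. Then come a -18.2 kcal/mol reaction energy between the separate, relaxed molecules of the two sides, in electronic energy at M06-2X/6-31G(d)//B3LYP-D3(BJ)/def2-SVP in the gas phase and a -10.3 kcal/mol reaction energy between the separate, relaxed molecules of the two sides, in electronic energy at M06-2X/def2-TZVP//B3LYP-D3(BJ)/def2-SVP in the gas phase. Closing the round is a -11.8 kcal/mol reaction energy between the separate, relaxed molecules of the two sides, in electronic energy at ωB97X-D/def2-SVP//B3LYP-D3(BJ)/def2-SVP in the gas phase.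

Now back to the barrier, with each level set against the geometry's own. What is the shift at each one?

In electronic energy in the gas phase, the change from B3LYP-D3(BJ)/def2-SVP to B3LYP-D3(BJ)/def2-TZVP//B3LYP-D3(BJ)/def2-SVP raises the barrier, counted from the separated molecules, by 3.1 kcal/mol. Next, in electronic energy in the gas phase, the change from B3LYP-D3(BJ)/def2-SVP to PBE0-D3(BJ)/def2-TZVP//B3LYP-D3(BJ)/def2-SVP raises the barrier, counted from the separated molecules, by 3.4 kcal/mol. For the third functional, in electronic energy in the gas phase, the change from B3LYP-D3(BJ)/def2-SVP to M06-2X/6-31G(d)//B3LYP-D3(BJ)/def2-SVP raises the barrier, counted from the separated molecules, by 3.4 kcal/mol. With its other basis set, in electronic energy in the gas phase, the change from B3LYP-D3(BJ)/def2-SVP to M06-2X/def2-TZVP//B3LYP-D3(BJ)/def2-SVP raises the barrier, counted from the separated molecules, by 8.8 kcal/mol. Finally, in electronic energy in the gas phase, the change from B3LYP-D3(BJ)/def2-SVP to ωB97X-D/def2-SVP//B3LYP-D3(BJ)/def2-SVP raises the barrier, counted from the separated molecules, by 5.2 kcal/mol.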